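Which bonds change in `CC(=O)c1cc[c:8]([O:1]/[C:5](C)=[N:4]/C)cc1>>CC(=O)c1cc[c:8]([N:4](C)[C:5](C)=[O:1])cc1`, and what margin should I keep on a further step like it?

Start with C8-N4, the bond to make, and C8-O1, the bond to break. As drawn, from left to right, this step is a Chapman rearrangement.

The left-hand molecule is an aryl imidate. Its benzene ring carries two groups opposite each other: an acetyl group and, at the ring carbon C8, the oxygen O1. C8 carries no hydrogen, and its two ring neighbours each carry one. O1 links the ring to C5, and C5 carries a methyl group and a double bond to N4, which has a methyl group of its own.

The right-hand molecule is an amide. N4 is now bonded to three carbons: the ring carbon C8, its methyl group and C5. C5 is bonded to a methyl group, to N4 and to O1, and O1 has no other partner. The ring carbon C8 passes from O1 to N4. O1-C5 rises to a double bond, and C5-N4 drops to a single bond.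

The comparison is of electronic energies in the gas phase; each reaction energy is taken between the reactant and the product, each at its lowest located minimum; both levels are run on one set of geometries, from B3LYP-D3(BJ)/def2-SVP. At B3LYP-D3(BJ)/def2-SVP this step's reaction energy is -20.2 kcal/mol; at B3LYP-D3(BJ)/def2-TZVP it is -19.3 kcal/mol, a shift of +0.9 kcal/mol. For this class (151 counted steps), the median shift is +1.0 kcal/mol, with eight of ten between +0.2 kcal/mol and +1.6 kcal/mol; this step, one of those counted, lies inside that span. On a further step of the class, the reaction energy at B3LYP-D3(BJ)/def2-TZVP is estimated as the one at B3LYP-D3(BJ)/def2-SVP plus 1.0 kcal/mol; the margin is 0.8 kcal/mol (how far the span above reaches from its median); it is the shift's spread that the margin measures: how near either level comes to the true value is another matter. On this step: -20.2 kcal/mol plus 1.0 kcal/mol gives -19.2 kcal/mol, where B3LYP-D3(BJ)/def2-TZVP gives -19.3 kcal/mol, 0.1 kcal/mol away, inside the margin.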